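`C=C[C:8]#[N+:4][O-:5].COB(OC)[C:2]#[CH:9]`

What does exchanging the group on C2 of the alkyne do to the barrier of this ring closure, and what do the transition states of the two members show? The dimethoxyboryl member is drawn as `C=C[C:8]#[N+:4][O-:5].COB(OC)[C:2]#[CH:9]>>C=C[c:8]1[n:4][o:5][c:2](B(OC)OC)[cH:9]1`. The tert-butyl member has the same nitrile oxide, `C=C[C:8]#[N+:4][O-:5]`, with the vinyl group on C8, and its alkyne is `[CH:9]#[C:2]C(C)(C)C`. In both members, C8-C9 forms and O5-C2 forms. The product holds a five-membered ring of C8, N4, O5, C2 and C9. The drawn reactants carry triple bonds at C8-N4 and C9-C2.

The exchanged group stands directly on C2, an atom that gains a bond. In one member boron is attached to C2, and in the other the central carbon of the tert-butyl group. C9, the other alkyne carbon, carries hydrogen in both. Three questions are open. What happens to the barrier? What happens at each forming bond? Where does each step end?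

The setting, unless another is named: electronic energy, ωB97M-V/def2-TZVP//B3LYP-D3(BJ)/def2-SVP, the gas phase, with a barrier measured from the separated molecules. In the calculation, going from the tert-butyl member to the dimethoxyboryl member lowers the barrier in electronic energy above the separated molecules at ωB97M-V/def2-TZVP//B3LYP-D3(BJ)/def2-SVP in the gas phase by 1.7 kcal/mol, from 14.0 kcal/mol to 12.3 kcal/mol.

Now the transition states, one bond at a time. By bond order is meant the Wiberg bond order in the IAO basis, at B3LYP-D3(BJ)/def2-SVP. The exchanged group stands on C2. The bond to ask about next is O5-C2, the new bond at that atom. The optimised saddle points show an O5-C2 distance of 2.53 Å at the transition state of the dimethoxyboryl member and an O5-C2 distance of 2.50 Å at the transition state of the tert-butyl member. C9 is bonded to C2 in the alkyne, and the new bond at C9 is C8-C9. For this bond, C8-C9 at the transition state of the dimethoxyboryl member, 2.15 Å, is shorter than that bond at the transition state of the tert-butyl member, 2.20 Å.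

How far have the two forming bonds come in each member? Here the mean share of their change in bond order that the two forming bonds have made at the transition state of the tert-butyl member, 18%, and that at the transition state of the dimethoxyboryl member, 18%, are about the same, and the transition state is early in both members. How evenly do they change? The computed structures give the answer: the synchronicity at the transition state of the dimethoxyboryl member, 0.71, is smaller than that at the transition state of the tert-butyl member, 0.77.

Where does each step end? At the ring, the reaction energy in electronic energy between the separate, relaxed molecules of the two sides at ωB97M-V/def2-TZVP//B3LYP-D3(BJ)/def2-SVP in the gas phase for the tert-butyl member, -86.5 kcal/mol, is lower than that for the dimethoxyboryl member, -80.8 kcal/mol.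

Finally, the calculation also finds that the barrier in electronic energy above the separated molecules at B3LYP-D3(BJ)/def2-SVP in the gas phase for the tert-butyl member, 9.0 kcal/mol, is higher than that for the dimethoxyboryl member, 6.9 kcal/mol.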